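In the step `C[S@:3](=[O:4])[S:2][CH2:1]c1cccc([N+](=O)[O-])c1>>C[S:3][OH:4].O=[N+]([O-])c1cccc([CH:1]=[S:2])c1`, H1-O4 forms, and H1-C1 and S2-S3 break. The step drawn here, read from left to right, is a syn elimination of a thiosulfinate over five centres, giving a thiocarbonyl compound and a sulfenic acid.

Let us stay with the left-hand side for a while and read it atom by atom. The reactant is `C[S@:3](=[O:4])[S:2][CH2:1]c1cccc([N+](=O)[O-])c1`. S3 carries a methyl group, the oxygen O4 and the sulfur S2, and it is drawn with a defined configuration. S2 is bonded to C1. C1 carries H1, a second hydrogen without a label, and an aromatic ring with a nitro group in the meta position. Walking along the bonds from H1 to O4, we pass over C1, S2 and S3.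

Now the right-hand side, which has two molecules on it. One is `C[S:3][OH:4]`, where the former H1 stands on O4, O4 stands on S3, and S3 keeps its methyl group. The other is `O=[N+]([O-])c1cccc([CH:1]=[S:2])c1`, where C1 and S2 stay bonded, C1 keeps its second hydrogen, and the ring with its nitro group is drawn as it was. C1-S2 rises to a double bond. S3-O4 drops to a single bond. In the calculation, the reacting atoms H1, C1, S2, S3 and O4 form a ring of five atoms at the transition state.

We fix our terms for the board. Here barriers are counted from the minimum at the reactant end of the path; unless something else is named they are given in electronic energy, in the gas phase, at B3LYP-D3(BJ)/def2-SVP. Likewise, by bond order is meant the Wiberg bond order in the IAO basis, by charge the IAO charge.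

We start our walk with H1-O4, the bond that has to form, and keep H1-C1 and S2-S3 in view beside it. There, 3% into the stretch of the path in which the bonds change, the electronic energy at B3LYP-D3(BJ)/def2-SVP in the gas phase stands at 3.0 kcal/mol above the minimum at the reactant end of the path; H1-O4 is 1.89 Å long (bond order 0.07), H1-C1 is 1.11 Å long (0.86), S2-S3 is 2.34 Å long (0.68).

Where does the transition state lie? In the calculation, the transition state lies at 47% of the stretch of the path in which the bonds change.

How high is the climb to it? The computed path has a barrier in electronic energy above the minimum at the reactant end of the path at B3LYP-D3(BJ)/def2-SVP in the gas phase that comes to 13.3 kcal/mol. Beside it stands a barrier in electronic energy above the minimum at the reactant end of the path at ωB97M-V/def2-TZVP//B3LYP-D3(BJ)/def2-SVP in the gas phase that comes to 23.0 kcal/mol.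

We look again at H1, O4 and S2 at that point. Here, 47% into the stretch of the path in which the bonds change, the electronic energy at B3LYP-D3(BJ)/def2-SVP in the gas phase stands at 13.3 kcal/mol above the minimum at the reactant end of the path; H1-O4 is 1.23 Å long (bond order 0.45), H1-C1 is 1.37 Å long (0.43), S2-S3 is 2.54 Å long (0.46). The point at 47% of that stretch is not the path's end: its energy stands 9.2 kcal/mol above the minimum at the product end of the path. The step has a reaction energy of 4.1 kcal/mol in electronic energy between the minima at the two ends of the path at B3LYP-D3(BJ)/def2-SVP in the gas phase.

Do H1-C1 and H1-O4 change together, or one after the other? Along the path H1-C1 and H1-O4 change together.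

And which of these two has come further at the transition state? H1-C1 and H1-O4 are about equally far along at the transition state.

How far have the forming and breaking bonds come at that point? The three forming and breaking bonds have made 51% of their change in bond order at the transition state, on average: by that measure (under 40% early, over 60% late) it is central; where it lies on the way, in per cent of the stretch, is another measure. The def2-SVP basis is too small for the bonds of oxidised sulfur. This step's reaction energy is better taken from ωB97M-V/def2-TZVP, which on the same geometries gives +14.6 kcal/mol.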